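`O=[S@@:8]1[CH2:3][CH:6]=[CH:2][C@@H:7](c2cccc(Cl)c2)[O:1]1`

C3-S8 and C7-O1 are the two bonds that have to break in `O=[S@@:8]1[CH2:3][CH:6]=[CH:2][C@@H:7](c2cccc(Cl)c2)[O:1]1>>O=[S:8]=[O:1].Clc1cccc(/[CH:7]=[CH:2]\[CH:6]=[CH2:3])c1`, and no pair of atoms that stood apart has to be joined. Both lie in the six-membered ring of the reactant, which runs S8, C3, C6, C2, C7, O1, and C7 bears the chlorinated benzene ring. S8 leaves with O1 and its second oxygen as sulfur dioxide, while the four carbons C3, C6, C2 and C7 stay joined as the diene. As drawn, C3-C6 and C2-C7 each rise to a double bond, C6-C2 drops to a single bond, and O1-S8 rises to a double bond.

As drawn, from left to right, this step is a retro-hetero-Diels-Alder loss of sulfur dioxide from a sultine to a diene.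

How high is the path between these structures, and which kind of energy does that height belong to? A height needs a convention. The level is ωB97M-V/def2-TZVP//B3LYP-D3(BJ)/def2-SVP in the gas phase and the energies are given in electronic energy, unless something else is named; a barrier is counted from the reactant at its lowest located minimum. The transition state computed for this step is the endo one. For this step the calculation finds a barrier of 26.2 kcal/mol in electronic energy above the reactant at its lowest located minimum at ωB97M-V/def2-TZVP//B3LYP-D3(BJ)/def2-SVP in the gas phase.

What do the vibrations add at their lowest level? The step then shows a barrier of 24.6 kcal/mol in electronic energy with zero-point energy above the reactant at its lowest located minimum at ωB97M-V/def2-TZVP//B3LYP-D3(BJ)/def2-SVP in the gas phase.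

Does heat content move the number further? Going from electronic energy to enthalpy at B3LYP-D3(BJ)/def2-SVP in the gas phase lowers the barrier, counted from the reactant at its lowest located minimum, by 1.5 kcal/mol. The step then has a barrier of 24.7 kcal/mol in enthalpy above the reactant at its lowest located minimum at ωB97M-V/def2-TZVP//B3LYP-D3(BJ)/def2-SVP in the gas phase.

Free energy is the next kind, and here the step shows a barrier of 25.2 kcal/mol in free energy (harmonic, 1 atm) above the reactant at its lowest located minimum at ωB97M-V/def2-TZVP//B3LYP-D3(BJ)/def2-SVP in the gas phase. Going from electronic energy to free energy (harmonic, 1 atm) at B3LYP-D3(BJ)/def2-SVP in the gas phase moves the barrier, counted from the reactant at its lowest located minimum, by 1.0 kcal/mol, which counts as about the same.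

How are the softest vibrations treated? With the low modes after Grimme the calculation arrives at a barrier of 24.8 kcal/mol in free energy (low modes after Grimme, 1 atm) above the reactant at its lowest located minimum at ωB97M-V/def2-TZVP//B3LYP-D3(BJ)/def2-SVP in the gas phase.

The last question is the reference. The standard state is the agreed concentration of each species to which a free energy refers. With harmonic modes the step shows a barrier of 25.2 kcal/mol in free energy (harmonic, 1 M) above the reactant at its lowest located minimum at ωB97M-V/def2-TZVP//B3LYP-D3(BJ)/def2-SVP in the gas phase. With the low modes after Grimme it has a barrier of 24.8 kcal/mol in free energy (low modes after Grimme, 1 M) above the reactant at its lowest located minimum at ωB97M-V/def2-TZVP//B3LYP-D3(BJ)/def2-SVP in the gas phase.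

Where does the step lead? The step shows a reaction energy in electronic energy between the minima at the two ends of the path at ωB97M-V/def2-TZVP//B3LYP-D3(BJ)/def2-SVP in the gas phase that comes to 6.8 kcal/mol. The step also has a reaction energy in electronic energy between the minima at the two ends of the path at B3LYP-D3(BJ)/def2-SVP in the gas phase that comes to 8.1 kcal/mol.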